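`CC[N:4]=[N+:2]=[N-:5].CCOC(=O)C[C:3]#[CH:1]>>CCOC(=O)C[c:3]1[n:4](CC)[n:2][n:5][cH:1]1`

`CC[N:4]=[N+:2]=[N-:5].CC(=O)OCC[C:3]#[CH:1]>>CC[n:4]1[n:2][n:5][cH:1][c:3]1CCOC(C)=O`

Each of the two reactions drawn here, read from left to right, is a 1,3-dipolar cycloaddition of an azide to an alkyne.

The ethoxycarbonyl member and the acetoxymethyl member use the same azide, ethyl azide, in which N4 carries the ethyl group, N2 is the middle nitrogen and N5 the end one. Each also uses a terminal alkyne: C1 carries the hydrogen, C3 carries a methylene carbon, and the triple bond joins C1 to C3. The bond work is the same in both reactions. N4-C3 forms and N5-C1 forms, and the drawing shows no bond breaking. What changes is the group on that methylene carbon. In the ethoxycarbonyl member it is the ethoxycarbonyl group, an ethyl ester attached through its carbonyl carbon. In the acetoxymethyl member it is the acetoxymethyl group, a second methylene carbon carrying the oxygen of an acetate. Either way, the changed group stands one carbon away from C3, on the atom next to a carbon that gains a bond. Each product is a triazole, a five-membered ring of three nitrogens and two carbons. In it the ethyl group stays on N4, the side chain stays on C3, right beside it, and C1 keeps its hydrogen.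

The numbers compared are electronic energies in the gas phase; the energies at both levels rest on the geometries optimised at B3LYP-D3(BJ)/def2-SVP; which barrier is the lower is said only for gaps over 1.0 kcal/mol; either member's barrier starts from the separated molecules.

The ethoxycarbonyl member's barrier stands at 18.2 kcal/mol and the acetoxymethyl member's at 19.6 kcal/mol at B3LYP/def2-SVP; the ethoxycarbonyl member's is the lower by 1.4 kcal/mol.

The barriers at B3LYP-D3(BJ)/def2-SVP are 10.3 kcal/mol for the ethoxycarbonyl member and 12.0 kcal/mol for the acetoxymethyl member; the gap is 1.7 kcal/mol, and the lower barrier is the ethoxycarbonyl member's.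

The change from B3LYP/def2-SVP to B3LYP-D3(BJ)/def2-SVP moves the ethoxycarbonyl member's barrier by -7.9 kcal/mol and the acetoxymethyl member's by -7.6 kcal/mol; the gap between the two, counted as the acetoxymethyl member's barrier less the ethoxycarbonyl member's, changes from +1.4 kcal/mol to +1.7 kcal/mol, by 0.3 kcal/mol.

Over 420 counted pairs, made of 327 reactions of this class, a gap moves by 0.6 kcal/mol in the median where a barrier moves by 6.4 kcal/mol (sizes alone), and by 1.4 kcal/mol or less in eight pairs of ten; where the gap is called at B3LYP/def2-SVP, in 213 pairs, the order holds at B3LYP-D3(BJ)/def2-SVP in 163, turns in 7 and is too close to call in 43; this pair is among those counted.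

When a further pair of the class is taken up, the gap at B3LYP/def2-SVP carries over to B3LYP-D3(BJ)/def2-SVP as it is, within 1.4 kcal/mol in eight cases of ten; a single barrier is another matter: its median move, 6.4 kcal/mol, is at least twice the gap's, 0.6 kcal/mol; what is counted is what the change of level does to a pair's gap, not the error of either level.

Here the gap moves by 0.3 kcal/mol, which is within the allowance of 1.4 kcal/mol; the order of the two holds, with the ethoxycarbonyl member the lower at B3LYP/def2-SVP as at B3LYP-D3(BJ)/def2-SVP.

How often such an estimate holds was counted on some computed cases of the class; for further cases it may hold less often.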